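Start at the reactant end of the path, before any bond has started to change. As drawn, the step runs `COC(C[CH2:8][N+:4]#[C-:5])OC>>COC(C[CH2:8][C:5]#[N:4])OC`. As drawn, from left to right, this step is a rearrangement of an isocyanide to a nitrile.

What is the reactant? It is `COC(C[CH2:8][N+:4]#[C-:5])OC`, a single open chain. At one end of the chain stands a carbon atom that bears two methoxy groups and one hydrogen. At the other end stands the isocyanide group. Two methylene groups lie between these ends, and the one labelled C8 carries N4.

Where are the formal charges? N4 is drawn with a positive charge and C5 with a negative charge. N4 has two neighbours, C8 and C5, and a triple bond joins it to C5. C5 has N4 as its one neighbour and stands at the very end of the molecule.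

What does the other end of the path hold? The product is `COC(C[CH2:8][C:5]#[N:4])OC`, built from the same atoms. The chain and its two methoxy groups are drawn as before. C8 now carries C5, a triple bond joins C5 to N4, and N4 stands at the very end of the molecule. Neither of these two atoms bears a formal charge in this structure.

Which bonds change? There are two. C8-C5 forms. C8-N4 breaks. The triple bond between the two atoms N4 and C5 is drawn in both structures, so C8 exchanges one of these atoms for the other as its neighbour.

What sits on and next to the reacting atoms? C8 bears two hydrogens and is bonded to the second methylene group, and no branch stands on it. That second methylene group links C8 to the carbon atom with the two methoxy groups. The nearest oxygen atoms therefore lie three bonds from C8. N4 and C5 bear no group of their own: in each structure their neighbours are each other and C8.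

Counted from the minimum at the reactant end of the path, the energies are electronic, at B3LYP-D3(BJ)/def2-SVP in the gas phase; how far a bond has come is measured by the share made of its change in Wiberg bond order from end to end of the path. The barrier comes to 43.1 kcal/mol, the reaction energy to -20.0 kcal/mol. The saddle point has C8-C5 at 1.82 Å (bond order 0.54) and C8-N4 at 1.88 Å (bond order 0.44).

At the saddle point the two forming and breaking bonds have come 54% of their way on the mean; its class, 195 steps computed alike, has a median of 61%, with eight of ten from 53% to 62%: this step lies at the lower edge of that span, within a point of its end. The 87 classes computed alike, cut in three by their median reaction energies: in the most downhill third (-107.9 kcal/mol to -31.5 kcal/mol) the classes' saddle points lie at a median of 27%, in the middle third at 39%, in the third at the uphill end (-9.5 kcal/mol to +39.7 kcal/mol) at 51%; this step's class, at -19.3 kcal/mol, is of the middle third; for related steps textbooks know this direction, the more downhill the earlier the saddle point, as the Hammond postulate. In this step's class the bonds have come within 8 points of the class's median in eight of ten or more of the steps: so much to allow for on a next step of the class.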